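`CO[B:8](OC)[CH2:7]/[CH:5]=[CH:1]/Cl.C=C[CH:9]=[O:2]`

Which of the bonds C1-C9, B8-O2 and C7-B8 have to be made and which broken in `CO[B:8](OC)[CH2:7]/[CH:5]=[CH:1]/Cl.C=C[CH:9]=[O:2]>>C=C[C@@H:9]([C@H:1](Cl)[CH:5]=[CH2:7])[O:2][B:8](OC)OC`, and what stands at the reacting atoms?

The step drawn here, read from left to right, is an allylboration of an aldehyde.

C1-C9 and B8-O2 are new on the product side, and C7-B8 is gone. One reactant, `CO[B:8]([CH2:7]/[CH:5]=[CH:1]/Cl)OC`, is a boronic ester: B8 bears two methoxy groups and the methylene carbon C7, C7 is joined to C5, and C5 is double-bonded to C1, which carries a chlorine atom and one hydrogen. The other reactant, `C=C[CH:9]=[O:2]`, is propenal: C9 carries one hydrogen and a vinyl group and is double-bonded to O2. The product, `[CH2:7]=[CH:5][C@@H:1](Cl)[C@H:9](C=C)[O:2][B:8](OC)OC`, is a borate ester, with B8 bonded to three oxygen atoms: O2 and the two methoxy oxygens. O2-C9 drops to a single bond, and C9 now bears O2, a hydrogen, the vinyl group and C1. C1-C5 drops to a single bond, which leaves C1 with four different neighbours: chlorine, hydrogen, C5 and C9. C5-C7 rises to a double bond, and C7 is now the methylene end of a new vinyl group. Both C1 and C9 are stereocentres in the product, each drawn with a defined configuration.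

Electronic energies in the gas phase are used throughout; one set of geometries, optimised at B3LYP-D3(BJ)/def2-SVP, serves both levels; reaction energies are differences between the separate, relaxed molecules of the two sides. The reaction energy of this step is -42.8 kcal/mol at B3LYP-D3(BJ)/def2-SVP, -41.7 kcal/mol at ωB97M-V/def2-TZVP; the shift is +1.1 kcal/mol. Among the 98 steps counted for this class, the median shift is +2.0 kcal/mol, with eight of ten between +0.6 kcal/mol and +2.9 kcal/mol; among those counted, this step lies inside that span. With a further step of this class in hand, the reaction energy at ωB97M-V/def2-TZVP is estimated as the one at B3LYP-D3(BJ)/def2-SVP plus 2.0 kcal/mol; the margin is 1.4 kcal/mol, that span's farthest reach from its median; that margin is on the change of level alone. On this step: -42.8 kcal/mol plus 2.0 kcal/mol gives -40.8 kcal/mol; the value computed at ωB97M-V/def2-TZVP is -41.7 kcal/mol; the difference, 0.9 kcal/mol, is inside the margin.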